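Two paths, one pair of starting structures: `C[C:8](C)=[S+:5][O-:6]` and `FC[C:1]#[CH:3]`. Reading the labels: in the first molecule, C8 carries two methyl groups and is double-bonded to S5, S5 has the formal positive charge, and O6 on S5 has the formal negative charge. In the second molecule, C1 and C3 share the triple bond, C1 bears the fluoromethyl group and C3 bears a hydrogen. The two ends of the carbon-sulfur-oxygen unit, C8 and O6, add across that triple bond, two new bonds form, and a ring of five atoms closes. What differs is the orientation, meaning which alkyne carbon goes to which end.

On the substituted carbon at oxygen path, `C[C:8](C)=[S+:5][O-:6].FC[C:1]#[CH:3]>>C[C:8]1(C)[S:5][O:6][C:1](CF)=[CH:3]1`, C8-C3 and O6-C1 form. The product is `C[C:8]1(C)[CH:3]=[C:1](CF)[O:6][S:5]1`, with the fluoromethyl-bearing C1 bonded to O6 and C3 bonded to C8. On the substituted carbon at carbon path, `C[C:8](C)=[S+:5][O-:6].FC[C:1]#[CH:3]>>C[C:8]1(C)[S:5][O:6][CH:3]=[C:1]1CF`, the pairing is crossed: C8-C1 and O6-C3 form. The product is `C[C:8]1(C)[S:5][O:6][CH:3]=[C:1]1CF`, with the fluoromethyl-bearing C1 bonded to C8. In both drawn products, C8-S5 drops to a single bond, and the ring holds a carbon-carbon double bond between C1 and C3.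

Open points for these notes. How far has each new bond come at each transition state? How evenly do the two new bonds of a path form? How high is each barrier? And do the two ring products differ in energy?

On both paths, the reacting atoms form a ring of five atoms at the transition state. One definition to keep in mind from here on: by bond order is meant the Wiberg bond order in the IAO basis, at B3LYP-D3(BJ)/def2-SVP.

Start with the substituted carbon at oxygen path. C8-C3 has covered 37% of the way to its product bond order at the transition state of the substituted carbon at oxygen path, and O6-C1 has covered 24% of the way to its product bond order.

Now the crossed pairing. C8-C1 has covered 30% of the way to its product bond order at the transition state of the substituted carbon at carbon path, and O6-C3 has covered 32% of the way to its product bond order.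

Energies next, with one convention for everything below: unless the sentence names something else, read every energy as electronic energy at ωB97M-V/def2-TZVP on geometries from B3LYP-D3(BJ)/def2-SVP in the gas phase and every barrier as measured from the separated molecules.

How high are the two barriers? Going from the substituted carbon at oxygen path to the substituted carbon at carbon path raises the barrier in electronic energy above the separated molecules at ωB97M-V/def2-TZVP//B3LYP-D3(BJ)/def2-SVP in the gas phase by 2.7 kcal/mol, from 20.7 kcal/mol to 23.4 kcal/mol. The substituted carbon at oxygen path is favoured over the substituted carbon at carbon path, of the paths computed.

What sets the two transition states apart? Begin with the overall progress of the new bonds. The mean share of their change in bond order that the two forming bonds have made at the transition state of the substituted carbon at oxygen path, 31%, and that at the transition state of the substituted carbon at carbon path, 31%, are about the same. On position along the path, the transition state is early in both paths.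

Next, the evenness of the bond formation. The synchronicity at the transition state of the substituted carbon at oxygen path, 0.78, is smaller than that at the transition state of the substituted carbon at carbon path, 0.96. For the crossed pairing in particular, at the transition state of the substituted carbon at carbon path, O6-C3 and C8-C1 are about equally far along.

Then the two ring products. The reaction energy in electronic energy between the separate, relaxed molecules of the two sides at ωB97M-V/def2-TZVP//B3LYP-D3(BJ)/def2-SVP in the gas phase on the substituted carbon at oxygen path, -50.5 kcal/mol, and that on the substituted carbon at carbon path, -50.3 kcal/mol, are about the same.

Finally, a note for the level of the geometries: the barrier in electronic energy above the separated molecules at B3LYP-D3(BJ)/def2-SVP in the gas phase on the substituted carbon at carbon path, 13.6 kcal/mol, is higher than that on the substituted carbon at oxygen path, 10.9 kcal/mol.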